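`C/[N:5]=[C:8](\C)[O:1][c:6]1cccc(C(F)F)c1`

Which bonds have to be made and broken here? C6-N5 has to form and C6-O1 has to break, and you can read both off this drawing: `C/[N:5]=[C:8](\C)[O:1][c:6]1cccc(C(F)F)c1>>C[N:5]([C:8](C)=[O:1])[c:6]1cccc(C(F)F)c1`. As drawn, from left to right, this step is a Chapman rearrangement.

Start on the left of the arrow: what molecule do you have there? An aryl imidate, in which the ring carbon C6 is tied to oxygen O1, O1 is tied to C8, and C8 carries a double bond to nitrogen N5. And on the right? A tertiary amide, in which C8 carries a double bond to O1, and N5 is tied to C8 and to the ring carbon C6.

Where does the new bond reach? Follow the chain of four atoms on the left, C6, O1, C8 and N5: the new bond joins the two ends of that chain, and the broken bond is the one at its C6 end.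

What becomes of the two bonds at C8? O1-C8 rises to a double bond. C8-N5 drops to a single bond.

And what sits at the reacting atoms? N5 carries a methyl group, and C8 carries a methyl group of its own. The ring of C6 has a difluoromethyl group in the meta position to C6.

Both reaction energies are taken between the reactant and the product, each at its lowest located minimum, the reactant side's energy being taken off the product side's; throughout this class one molecule becomes another; energies, geometries and harmonic frequencies alike come from B3LYP-D3(BJ)/def2-SVP, gas phase. In electronic energy the reaction energy is -20.8 kcal/mol, with zero-point energy -20.2 kcal/mol: this step's correction comes to +0.6 kcal/mol. Every vibration keeps some energy even at absolute zero, its zero-point energy; as many molecules leave as entered, and what changes is how stiff the vibrations are. Leaving the class aside and counting all 14,077 computed steps in which one molecule becomes another, none larger than 26 non-hydrogen atoms, the middle one of the corrections is 0.0 kcal/mol; four in five stay between -0.9 kcal/mol and +1.8 kcal/mol; a step of an unknown class can go by its electronic reaction energy alone, give or take 1.8 kcal/mol. Narrowed to this class (151 counted steps) the median correction is +0.6 kcal/mol and four in five fall between +0.3 kcal/mol and +0.8 kcal/mol; this step lies inside that range. With the class known, add 0.6 kcal/mol to a further step's electronic reaction energy to get the one with zero-point energy, with a margin of 0.3 kcal/mol, that range's farthest reach from its median; the margins told here describe the correction's spread, not the reaction energy's accuracy. Here the rule by the count of molecules leaves -20.8 kcal/mol as it stands, and the calculation gives -20.2 kcal/mol: a gap of 0.6 kcal/mol, inside that rule's margin of 1.8 kcal/mol. The class's rule on this step: -20.8 kcal/mol plus 0.6 kcal/mol gives -20.2 kcal/mol, which is the computed value to the tenth; the nearer estimate is the class's.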